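Start with the groups on and next to the reacting atoms, as you can read them off the reaction as drawn: `C[C:3](C)=[CH:6]N.N=[C:1]=[O:4]>>[H]/N=[C:1]1/[O:4][C:3](C)(C)[C@H:6]1N`. What sits on the carbon-carbon double bond? C3 carries two methyl groups, and C6 carries an amino group and one hydrogen. And on the partner? C1 stands between O4 and a nitrogen that bears one hydrogen. Sorted by what happens to the bonds, this step stands with steps that start from two molecules, from a public data set, recomputed alike, in which likewise a carbon-carbon bond forms, a carbon-oxygen bond forms, a carbon-carbon double bond becomes a single bond and a carbon-oxygen double bond becomes a single bond. The sorting looks at the changing bonds and at which of them share an atom, at nothing beyond in the molecules; the members hold up to 10 non-hydrogen atoms.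

What are the two molecules? One is an enamine, an alkene with its amino group directly on the double bond. The other is isocyanic acid, a chain of three non-hydrogen atoms with carbon at its centre. Which bonds change? C6-C1 forms, joining the two molecules carbon to carbon, and C3-O4 forms, joining them carbon to oxygen. C3-C6 drops to a single bond, and C1-O4 drops to a single bond. At the saddle point the reacting atoms form a ring of four atoms. And what is new in the product? It holds an oxetane, a four-membered ring of one oxygen and three carbons. C1 now carries its imine group outside that ring, C3 is a saturated carbon bearing O4 and both methyl groups, and C6, with its amino group, is a stereocentre.

Counted from the separated molecules: electronic energies, gas phase, geometries from B3LYP-D3(BJ)/def2-SVP throughout. 45.2 kcal/mol at B3LYP-D3(BJ)/def2-SVP, 47.2 kcal/mol at ωB97M-V/def2-TZVP: this step's barrier moves by +2.0 kcal/mol between the two. That move has a median of +1.0 kcal/mol in its class (193 steps computed alike) and runs from -0.5 kcal/mol to +3.1 kcal/mol in eight of ten: this step lies inside that span. A median move of +1.0 kcal/mol is less than the scatter around it: the allowance counts for more than the median; what carries over to a next step computed alike is the barrier at B3LYP-D3(BJ)/def2-SVP plus the class's median, with an allowance of 2.1 kcal/mol, as an estimate of the barrier at ωB97M-V/def2-TZVP: it held in eight of ten or more of these steps. Two distances for this step: 2.0 kcal/mol between its barriers at B3LYP-D3(BJ)/def2-SVP and at ωB97M-V/def2-TZVP as they stand, 1.0 kcal/mol once the median is added (46.2 kcal/mol): the latter is within the allowance. The 193 steps counted include this step.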